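The reaction `C[C:10]1=[CH:4][CH2:6][C:8](Cc2ccccc2)=[CH:3][CH2:1]1>>C[c:10]1[cH:4][cH:6][c:8](Cc2ccccc2)[cH:3][cH:1]1.[H][H]` calls for one bond to be made, H6-H1, and two to be broken, H6-C6 and C1-H1. The step drawn here, read from left to right, is a loss of dihydrogen from a cyclohexa-1,4-diene to an arene. The reactant `C[C:10]1=[CH:4][CH2:6][C:8](Cc2ccccc2)=[CH:3][CH2:1]1` is built on a six-membered carbon ring with the ring atoms C10, C4, C6, C8, C3 and C1 in that sequence. Drawn double bonds join C10 to C4 and C8 to C3. C6 and C1 are the two saturated ring carbons, with two ring atoms between them on either side, and each bears two hydrogens; H6 on C6 and H1 on C1 are the ones that leave. C10 carries a methyl group, C8 carries a benzyl group, and C4 and C3 each bear one hydrogen. H6 and H1 depart as `[H][H]`. The other product, `C[c:10]1[cH:4][cH:6][c:8](Cc2ccccc2)[cH:3][cH:1]1`, has a new arene ring: C6-C4, C6-C8, C10-C1 and C1-C3 gain double-bond character, C4-C10 and C3-C8 become arene ring bonds, and C6 and C1 each now bear one hydrogen. Counted from the reactant at its lowest located minimum: electronic energies, gas phase, geometries from B3LYP-D3(BJ)/def2-SVP throughout. This step's barrier is 47.2 kcal/mol at B3LYP-D3(BJ)/def2-SVP and 47.7 kcal/mol at B3LYP-D3(BJ)/def2-TZVP: it moves by +0.5 kcal/mol. That move has a median of +0.4 kcal/mol in its class (100 steps computed alike) and runs from +0.2 kcal/mol to +0.6 kcal/mol in eight of ten: this step lies inside that span. With the median of the class added, the barrier at B3LYP-D3(BJ)/def2-SVP met the one at B3LYP-D3(BJ)/def2-TZVP within 0.2 kcal/mol in eight of ten or more of the counted steps; the same sum and allowance serve for a next step computed alike. If nothing is added, this step's barrier at B3LYP-D3(BJ)/def2-SVP is 0.5 kcal/mol off the one at B3LYP-D3(BJ)/def2-TZVP; once the median is added the distance is 0.1 kcal/mol (the sum: 47.6 kcal/mol): within the allowance. This step is one of the 100 steps counted.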